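The ring of atoms in which the bonds change is where this case starts, and the reaction as drawn shows its members: `C[CH:2]=[N+:5]=[N-:9].CS/[CH:3]=[CH:1]/C>>CS[C@H:3]1[C@H:2](C)[N:5]=[N:9][C@@H:1]1C`. As drawn, from left to right, this step is a 1,3-dipolar cycloaddition of a diazo compound to an alkene. The reacting atoms are C2, N5 and N9 of the diazo compound and C3 and C1 of the alkene, and at the saddle point they form a ring of five atoms. C2 carries a methyl group and N9 is the terminal nitrogen. C3 carries the sulfur of the methylthio group and C1 carries a methyl group. C2-C3 forms, and N9-C1 forms in the same step. C3-C1 drops to a single bond. C2-N5 drops to a single bond as well. The product is a ring of five atoms with a double bond between N5 and N9, and it keeps the sulfur group on C3 and a methyl group on each of C2 and C1.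

The saddle point and the minima on both sides of it were optimised at B3LYP-D3(BJ)/def2-SVP in the gas phase. Each of the three other levels is a single point on those structures. What does a change of level do to the barrier of this step, and in which direction? How high is the barrier at each level? What is the energy of the whole reaction at each of them? Here the level is B3LYP-D3(BJ)/def2-SVP in the gas phase, energies are told in electronic energy and a barrier is measured from the separated molecules, save where something else is named.

Begin with the level that shares its basis set with the geometry's own: set against B3LYP-D3(BJ)/def2-SVP, B3LYP/def2-SVP//B3LYP-D3(BJ)/def2-SVP raises the barrier, counted from the separated molecules, by 8.3 kcal/mol; both barriers are in electronic energy in the gas phase. Next stands a level with another functional and another basis set: set against B3LYP-D3(BJ)/def2-SVP, M06-2X/6-31G(d)//B3LYP-D3(BJ)/def2-SVP moves the barrier, counted from the separated molecules, by 0.9 kcal/mol: the two values count as about the same; both barriers are in electronic energy in the gas phase. The third level again has a functional and a basis set of its own: set against B3LYP-D3(BJ)/def2-SVP, ωB97X-D/6-311+G(d,p)//B3LYP-D3(BJ)/def2-SVP raises the barrier, counted from the separated molecules, by 3.3 kcal/mol; both barriers are in electronic energy in the gas phase.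

Now the barriers themselves. The starting value is a 10.7 kcal/mol barrier at B3LYP-D3(BJ)/def2-SVP in the gas phase, in electronic energy, above the separated molecules. Taking the levels in the same order, the step has a 19.0 kcal/mol barrier at B3LYP/def2-SVP//B3LYP-D3(BJ)/def2-SVP in the gas phase, in electronic energy, above the separated molecules. Then comes an 11.6 kcal/mol barrier at M06-2X/6-31G(d)//B3LYP-D3(BJ)/def2-SVP in the gas phase, in electronic energy, above the separated molecules. Last comes a 14.0 kcal/mol barrier at ωB97X-D/6-311+G(d,p)//B3LYP-D3(BJ)/def2-SVP in the gas phase, in electronic energy, above the separated molecules.

The whole reaction, from the separate reactants to the ring product, remains to be told in the same sequence. For the geometry's own level, the calculation reports a reaction energy of -35.1 kcal/mol at B3LYP-D3(BJ)/def2-SVP in the gas phase, in electronic energy, between the separate, relaxed molecules of the two sides. The reaction then has a reaction energy of -26.0 kcal/mol at B3LYP/def2-SVP//B3LYP-D3(BJ)/def2-SVP in the gas phase, in electronic energy, between the separate, relaxed molecules of the two sides. Next stands a reaction energy of -44.6 kcal/mol at M06-2X/6-31G(d)//B3LYP-D3(BJ)/def2-SVP in the gas phase, in electronic energy, between the separate, relaxed molecules of the two sides. The closing value is a reaction energy of -41.8 kcal/mol at ωB97X-D/6-311+G(d,p)//B3LYP-D3(BJ)/def2-SVP in the gas phase, in electronic energy, between the separate, relaxed molecules of the two sides.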